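Bonds to make and break in `COC(=O)[C:6](C#N)=[N+:4]=[N-:1].Cl[C:7]#[CH:5]>>COC(=O)[C@@:6]1(C#N)[N:4]=[N:1][C:7](Cl)=[CH:5]1`: nothing breaks outright, and the two that have to form are C6-C5 and N1-C7. The step drawn here, read from left to right, is a 1,3-dipolar cycloaddition of a diazo compound to an alkyne.

The diazo compound is `COC(=O)[C:6](C#N)=[N+:4]=[N-:1]`, methyl cyanodiazoacetate. Its carbon C6 carries two groups, a methyl ester group and a cyano group, and bears no hydrogen. C6 is double-bonded to N4, and N4 is double-bonded to the terminal nitrogen N1. As drawn, N4 holds the formal positive charge and N1 the formal negative charge.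

The alkyne is `[CH:5]#[C:7]Cl`, chloroacetylene: a carbon-carbon triple bond, C5-C7, with a chlorine on C7 and a hydrogen on C5. Its two ends are different, and the drawing pairs them one way. The diazo carbon C6 joins C5, the end with the hydrogen, and the terminal nitrogen N1 joins C7, the end with the chlorine. No bond inside the ester group or the cyano group changes.

Beside the two new bonds, two drawn bonds change their order. C6-N4 drops to a single bond. C5-C7 drops from a triple to a double bond. In the transition state the ester carbonyl group is s-trans to the reacting C6-N4 double bond, and at the saddle point the reacting atoms form a ring of five atoms.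

New in the product `COC(=O)[C@:6]1(C#N)[CH:5]=[C:7](Cl)[N:1]=[N:4]1` is a five-membered ring of C6, N4, N1, C7 and C5, and the two formal charges are gone. C6 now bears four different neighbours, the ester group, the cyano group, N4 and C5, and is drawn as a defined stereocentre.

Electronic energies in the gas phase, barriers from the separated molecules; both levels on geometries from B3LYP-D3(BJ)/def2-SVP. 17.7 kcal/mol at B3LYP-D3(BJ)/def2-SVP, 20.4 kcal/mol at B3LYP-D3(BJ)/def2-TZVP: this step's barrier moves by +2.7 kcal/mol between the two. Its class, 226 steps computed alike, has a median of +2.8 kcal/mol for that change, with eight of ten from +1.8 kcal/mol to +4.6 kcal/mol: this step lies inside that span. For a next step of this class computed alike: add the class's median to the barrier at B3LYP-D3(BJ)/def2-SVP and allow for 1.8 kcal/mol: so near the sum came to the barrier at B3LYP-D3(BJ)/def2-TZVP in eight of ten or more of these steps. This step's own sum, 20.5 kcal/mol, misses its barrier at B3LYP-D3(BJ)/def2-TZVP by 0.1 kcal/mol: within the allowance.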